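The frontier orbital energies of the two molecules in `C[N:5]=[C:3]=[N:8]CC#N.[O:7]=[CH:10][OH:4]>>C/[N:5]=[C:3](/[NH:8]CC#N)[O:7][CH:10]=[O:4]` open the analysis, and partner A is `C[N:5]=[C:3]=[N:8]CC#N`, which bears C3, N5 and N8, and partner B is `[O:7]=[CH:10][OH:4]`, which bears O4, H4, O7 and C10. The calculation places the HOMO of partner A at -7.2 eV at B3LYP-D3(BJ)/def2-SVP and the LUMO of partner A at 0.1 eV at B3LYP-D3(BJ)/def2-SVP. Opposite these stand the HOMO of partner B at -8.0 eV at B3LYP-D3(BJ)/def2-SVP and the LUMO of partner B at -0.1 eV at B3LYP-D3(BJ)/def2-SVP. Which occupied orbital is the nearer to an empty orbital of the other molecule? The gap from the HOMO of partner A to the LUMO of partner B at B3LYP-D3(BJ)/def2-SVP, 7.1 eV, is smaller than the gap from the HOMO of partner B to the LUMO of partner A at B3LYP-D3(BJ)/def2-SVP, 8.1 eV.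

As drawn, from left to right, this step is an addition of a carboxylic acid to a carbodiimide over a ring of six, giving the O-acylisourea.

In the drawn structures C3 is the central carbon of the carbodiimide, double-bonded to N5, which carries a methyl group, and to N8, which carries a methylene linked to the cyano group. The acid offers H4 on O4 and its carbonyl oxygen O7 on C10. Two bonds form, N8-H4 and C3-O7, and one breaks, O4-H4. N8-C3 drops to a single bond, O7-C10 drops to a single bond, and C10-O4 rises to a double bond. Does H4 travel from O4 to N8 in the same motion that attaches O7 to C3? Does the path pass through any intermediate stage?

The path has a single stage. The optimised saddle point has lengths of 1.21 Å for N8-H4 and 2.06 Å for C3-O7 and 1.28 Å for O4-H4 at the transition state. By bond order is meant the Wiberg bond order in the IAO basis, by charge the IAO charge, at B3LYP-D3(BJ)/def2-SVP. For the transfer of H4, N8-H4 has covered 54% of the way to its product bond order at the transition state, and O4-H4 has covered 54% of the way to its product bond order. Along the path N8-H4 and O4-H4 change together. For the bond from O7 to C3, C3-O7 has covered 27% of the way to its product bond order at the transition state. Which of the two new bonds has come further? At the transition state, N8-H4 is further along than C3-O7. The three forming and breaking bonds have made 45% of their change in bond order on average at the transition state, and the transition state is central. The calculation assigns this structure a synchronicity of 0.80 at the transition state.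

Which molecule gives up electrons on the way to this point? Partner A has given up 0.17 e of charge at the transition state, and partner B has taken up 0.17 e of charge at the transition state.

The energetics start from the cost of reshaping each molecule. Energies are given in enthalpy at ωB97M-V/def2-TZVP//B3LYP-D3(BJ)/def2-SVP in the gas phase and a barrier is counted from the separated molecules, unless something else is named. The electronic distortion energy of partner B at B3LYP-D3(BJ)/def2-SVP in the gas phase, 32.3 kcal/mol, is larger than that of partner A, 16.6 kcal/mol. Between the two reshaped molecules the calculation finds an electronic interaction energy of -47.3 kcal/mol between the two distorted partners at the transition state at B3LYP-D3(BJ)/def2-SVP in the gas phase.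

How high, then, is the barrier? Keeping the structures of the saddle point and of the minima on both sides as B3LYP-D3(BJ)/def2-SVP gave them, the barrier in enthalpy above the separated molecules in the gas phase is 6.7 kcal/mol at M06-2X/6-311+G(d,p), 7.9 kcal/mol at ωB97X-D/def2-TZVP and 6.5 kcal/mol at ωB97M-V/def2-TZVP. And where does the step end? It closes with a reaction energy of -16.3 kcal/mol at ωB97M-V/def2-TZVP//B3LYP-D3(BJ)/def2-SVP in the gas phase, in enthalpy, between the separate, relaxed molecules of the two sides.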